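The groups at the reacting atoms can be read from the drawing: `CC(=O)[C:6]#[N+:1][N-:8]C.C[C:3]#[C:4]Br>>CC(=O)[c:6]1[n:1][n:8](C)[c:4](Br)[c:3]1C`. As drawn, from left to right, this step is a 1,3-dipolar cycloaddition of a nitrile imine to an alkyne. In the nitrile imine `C[N-:8][N+:1]#[C:6]C(C)=O`, an acetyl group sits on C6, the carbon end of the chain C6, N1, N8, and a methyl group sits on N8, the nitrogen end. The carbonyl carbon of the acetyl group is bonded directly to C6, so a carbon-oxygen double bond stands next to a reacting atom. The middle atom N1 carries no substituent; it bears the formal positive charge, and N8 bears the formal negative charge. C6-N1 is drawn as a triple bond and N1-N8 as a single bond. The alkyne `C[C:3]#[C:4]Br` has two different ends: C3 bears a methyl group, C4 bears a bromine atom, and C3-C4 is drawn as a triple bond. The two ends differ, so the drawing has to be read for which end goes where. C6-C3 forms between the acetyl-bearing carbon and the methyl-bearing alkyne carbon. N8-C4 forms between the methyl-bearing nitrogen and the bromine-bearing carbon. These are the two new bonds, and no bond breaks. At the saddle point the reacting atoms form a ring of five atoms: C6, N1, N8, C4 and C3. In a Kekulé drawing of the product, C6-N1 drops to a double bond, and so does C3-C4. The product `CC(=O)[c:6]1[n:1][n:8](C)[c:4](Br)[c:3]1C` holds a new five-membered ring with N1 and N8 adjacent and no formal charges; in it C6 bears the acetyl group, N8 a methyl group, C4 the bromine atom and C3 a methyl group. Counted from the separated molecules: electronic energies, gas phase, geometries from B3LYP-D3(BJ)/def2-SVP throughout. -2.3 kcal/mol: by so much this step's barrier moves from M06-2X/def2-TZVP, 11.9 kcal/mol, to ωB97M-V/def2-TZVP, 9.6 kcal/mol. Among the 103 steps of its class computed alike the median move is -1.5 kcal/mol; between -2.1 kcal/mol and -1.1 kcal/mol lie eight of ten: this step lies under the lower end of that span. For a next step of this class computed alike: add the class's median to the barrier at M06-2X/def2-TZVP and allow for 0.6 kcal/mol: in eight of ten or more of these steps the sum lay that near the barrier at ωB97M-V/def2-TZVP. This step's own sum, 10.4 kcal/mol, misses its barrier at ωB97M-V/def2-TZVP by 0.8 kcal/mol: more than the allowance; with nothing added the two barriers lie 2.3 kcal/mol apart; this step is one of the 103 steps counted.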